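`C[n:3]1[n:6][n:5][c:2](-c2ccccc2-c2ccccc2)[n:1]1`

A methyl group sits on N3 and a substituted phenyl ring sits on C2 of the five-membered ring in `C[n:3]1[n:6][n:5][c:2](-c2ccccc2-c2ccccc2)[n:1]1>>C[N-:3][N+:1]#[C:2]c1ccccc1-c1ccccc1.[N:6]#[N:5]`. As drawn, from left to right, this step is a loss of dinitrogen from a 2,5-disubstituted tetrazole to a nitrile imine. The ring of the reactant holds four nitrogen atoms and one carbon atom, and its atoms run in the order N3, N6, N5, C2, N1 and back to N3. C2 is the sole ring carbon, and its neighbours in the ring are N1 and N5. The group on C2 is a phenyl ring that carries a second phenyl ring at the ortho position, next to the carbon bonded to C2. N3 bears the methyl group, and its neighbours in the ring are N1 and N6. N1, N5 and N6 bear no substituent. The reactant is drawn neutral, with no formal charge on any atom. Two bonds break, C2-N5 and N3-N6, and both lie in the ring. They are the ring bonds on either side of the pair N5 and N6. No new bond between separate atoms is drawn. The bond N6-N5 stays and is drawn as a triple bond in dinitrogen, `N#N`. The other product is the open chain `C[N-:3][N+:1]#[C:2]c1ccccc1-c1ccccc1`. New in it are a triple bond C2-N1, a formal positive charge on N1 and a formal negative charge on N3. The two charges cancel, and this product is neutral overall. The second phenyl ring and the methyl group take part in no bond that changes as drawn. Counted from the reactant at its lowest located minimum; in this class one molecule passes through the saddle point; all at B3LYP-D3(BJ)/def2-SVP, geometries and harmonic frequencies too, as an ideal gas at 298.15 K and 1 atm. Added here are the changes in zero-point energy and thermal enthalpy and the entropy term, which is minus the temperature times the change in entropy. The barrier goes from 41.6 kcal/mol in electronic energy to 36.9 kcal/mol in free energy: by -4.7 kcal/mol. By itself the entropy term is -1.7 kcal/mol: on one molecule's way to the saddle point, translation and nearly all rotation stay as they were. In the 197 reactions counted for this class the median correction is -4.7 kcal/mol, four in five from -5.0 kcal/mol to -4.1 kcal/mol; here it lies inside that range. Taking 4.7 kcal/mol off the electronic barrier of each of these reactions gave the one in free energy to within 0.6 kcal/mol in at least four cases in five: the margin to keep. Here: 36.9 kcal/mol with the median correction, 36.9 kcal/mol by the calculation: 0.0 kcal/mol apart, inside the margin.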